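`[H]/[N:2]=[CH:7]/[CH:1](C)[N:4]=[C:8]=O`

A: Start with the ring of atoms in which the bonds change. At the saddle point the reacting atoms form a ring of six atoms: H1, C1, N4, C8, N2 and C7. The starting molecule is `[H]/[N:2]=[CH:7]/[CH:1](C)[N:4]=[C:8]=O`, an open chain.
B: Walk me through the chain.
A: C1 carries a methyl group, the hydrogen H1, the imine carbon C7 and the isocyanate nitrogen N4. C7 is doubly bonded to N2. N4 is doubly bonded to C8, and C8 also bears the oxygen.
B: And the product?
A: It is `C[C:1]1=[N:4][C:8](=O)[NH:2][CH2:7]1`, a ring of five atoms. N2-C8 forms, and that closes the ring. C1-H1 breaks. C7-H1 forms, so the hydrogen ends up on the neighbouring carbon.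
B: What happens to the multiple bonds?
A: C1-N4 rises to a double bond. C8-N4 drops to a single bond. C7-N2 drops to a single bond. The carbonyl oxygen on C8 stays where it is.
B: So a ring closure and a hydrogen shift share the same step. How high is the barrier, and where were the geometries found?
A: A convention comes before any energy: unless something else is named, an energy here is an electronic energy at B3LYP-D3(BJ)/def2-SVP in the gas phase, and a barrier is counted from the minimum at the reactant end of the path. The saddle point and the minima on both sides were optimised there, and every other level is a single point on those structures.
B: Then the barrier at the geometry's own level?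
A: The calculation gives a 28.8 kcal/mol barrier in electronic energy above the minimum at the reactant end of the path at B3LYP-D3(BJ)/def2-SVP in the gas phase.
B: And the energy of the closed ring against the chain?
A: There the calculation gives a reaction energy of -15.8 kcal/mol in electronic energy between the minima at the two ends of the path at B3LYP-D3(BJ)/def2-SVP in the gas phase.
B: Keep the functional and the basis set, and leave out the dispersion term. What remains?
A: The calculation then gives a 28.6 kcal/mol barrier in electronic energy above the minimum at the reactant end of the path at B3LYP/def2-SVP//B3LYP-D3(BJ)/def2-SVP in the gas phase.
B: How far does that term move the number?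
A: The calculation finds that at B3LYP-D3(BJ)/def2-SVP, in electronic energy, the D3(BJ) dispersion term moves the barrier, counted from the minimum at the reactant end of the path, by 0.1 kcal/mol, which counts as about the same.
B: And the reaction energy there?
A: It comes out as a reaction energy of -15.9 kcal/mol in electronic energy between the minima at the two ends of the path at B3LYP/def2-SVP//B3LYP-D3(BJ)/def2-SVP in the gas phase.
B: Now change both the functional and the basis set.
A: For the climb the calculation gives a 27.5 kcal/mol barrier in electronic energy above the minimum at the reactant end of the path at ωB97M-V/def2-TZVP//B3LYP-D3(BJ)/def2-SVP in the gas phase.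
B: What is the shift against the geometry's own level?
A: By the calculation, going from B3LYP-D3(BJ)/def2-SVP to ωB97M-V/def2-TZVP//B3LYP-D3(BJ)/def2-SVP, in electronic energy in the gas phase, lowers the barrier, counted from the minimum at the reactant end of the path, by 1.3 kcal/mol.
B: And the reaction energy?
A: The calculation gives a reaction energy of -17.5 kcal/mol in electronic energy between the minima at the two ends of the path at ωB97M-V/def2-TZVP//B3LYP-D3(BJ)/def2-SVP in the gas phase.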